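Two bonds have to change in `CCCC1([S@H+:9][Si-:3](C)C)CC1>>CCCC1([S:9][SiH:3](C)C)CC1`: Si3-H9 forms and S9-H9 breaks. The step drawn here, read from left to right, is a shift of a hydrogen from sulfur to silicon in the Lewis adduct of a silylene with a single thiol molecule, the second half of the insertion into the S-H bond, computed in the gas phase. The reactant is a single molecule with opposite formal charges on neighbouring atoms. S9 bears the positive charge and three bonds: one to H9, one to Si3 and one to a ring carbon. Si3 bears the negative charge and also three bonds: one to S9 and one to each of two methyl groups. H9 is the one hydrogen on S9, and Si3 carries no hydrogen in this structure. The two atoms between which H9 changes partner, S9 and Si3, are bonded directly to each other in the reactant. The carbon attached to S9 belongs to a cyclopropane ring, whose other two members are methylene groups. That same ring carbon also holds an unbranched propyl chain and carries no hydrogen. In the product `CCCC1([S:9][SiH:3](C)C)CC1`, the new bond is Si3-H9 and the formal charges are gone: S9 is neutral with two bonds, to the ring carbon and to Si3, and Si3 is neutral with four, to the former H9, to S9 and to the two methyl groups. B3LYP-D3(BJ)/def2-SVP for energies, geometries and harmonic frequencies alike, an ideal gas at 298.15 K and 1 atm; in this class one molecule passes through the saddle point, and barriers count from the reactant at its lowest located minimum. The Gibbs free energy of activation is the electronic barrier plus the changes in zero-point energy and thermal enthalpy, plus the entropy term, which is minus the temperature times the change in entropy. On this step a correction of -2.4 kcal/mol links the electronic barrier, 10.5 kcal/mol, to the barrier in free energy, 8.1 kcal/mol. By itself the entropy term is -0.1 kcal/mol: on one molecule's way to the saddle point, translation and nearly all rotation stay as they were. In the 141 steps counted for this class the median correction is -2.2 kcal/mol, four in five from -2.8 kcal/mol to -1.7 kcal/mol; this step's correction lies inside that range. An estimate for a further step of the class: its electronic barrier with 2.2 kcal/mol taken off, give or take 0.6 kcal/mol; at least four counted steps in five bear that out. Checked on this step itself: 8.3 kcal/mol from the rule, 8.1 kcal/mol from the calculation, a distance of 0.2 kcal/mol, inside the margin.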